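Put these two on the board: `C[CH:1]=O.[H]/N=C\[C:7](C)=[CH2:2]>>[H]/N=C\[CH:7](C)[CH2:2][C:1](C)=O`, the first reaction, and `C[C:9](C)=[CH:3]O.[H]/N=[CH:5]/[NH2:12]>>[H]/N=[CH:5]/[CH:3](O)[C:9](C)(C)[NH2:12]`, the second reaction. Read each drawing from left to right and keep your eye on the named atoms: those are the atoms whose bonds change.

Take the first reaction. What goes in? The aldehyde partner is acetaldehyde: C1 carries a methyl group, the carbonyl oxygen and the aldehyde hydrogen H1. Its partner is a short chain with an imine at one end, the nitrogen bearing a hydrogen, and at the other end C7, which carries a methyl group and is doubly bonded to the methylene end C2. Now watch H1. It leaves C1 and ends on C7, while C1 itself ends on C2. Written as bonds: C1-H1 breaks, C7-H1 forms, C2-C1 forms, and C7-C2 drops to a single bond. Count them: two bonds form, one breaks, and the carbon-carbon double bond opens.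

What is there at the end that was not there at the start? A ketone: C1 now carries its methyl group, its oxygen and C2, and C2 is a methylene link between C1 and C7. C7 now carries four different groups: the former H1, its methyl group, the imine carbon and C2. The imine at the other end of the chain comes through as drawn. At the transition state the reacting atoms C1, H1, C7 and C2 form a ring of four atoms.

Each barrier is counted from the separated molecules; all stand at ωB97M-V/def2-TZVP on geometries from B3LYP-D3(BJ)/def2-SVP in the gas phase. Temperature 298.15 K; zero-point and thermal terms from a frequency calculation at B3LYP-D3(BJ)/def2-SVP. The barrier of the first reaction, kind by kind, in kcal/mol: 51.9 (electronic energy), 52.5 (with zero-point energy), 51.3 (enthalpy), 65.3 (free energy, harmonic, 1 atm), 63.5 (free energy, low modes after Grimme, 1 M).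

Turn to the second reaction. Here the alkene partner is an enol: C9 carries two methyl groups and is doubly bonded to C3, and C3 carries a hydrogen and a hydroxyl group. Beside it stands formamidine, in which C5 carries a hydrogen, an imine nitrogen with its own hydrogen, and the amino nitrogen N12. Watch N12 now. It leaves C5 and ends on C9, while C5 ends on C3. Written as bonds: N12-C5 breaks, C9-N12 forms, C3-C5 forms, and C9-C3 drops to a single bond. Again two bonds form, one breaks, and a carbon-carbon double bond opens.

At the end, C3 carries its hydrogen, its hydroxyl group, C5 and C9. C9 carries the two methyl groups and the amino group, and C5 is an imine carbon attached to a carbon chain. Every hydrogen remains on the atom that carried it at the start. The reacting atoms C3, C5, N12 and C9 form a ring of four atoms at the transition state.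

From electronic energy to free energy, the second reaction's barrier in kcal/mol reads 50.1 (electronic energy), 51.5 (zero-point energy added), 49.9 (enthalpy), 65.1 (free energy, harmonic, 1 atm), 63.2 (free energy, low modes after Grimme, 1 M). Moving the standard state from 1 atm to 1 M lowers both free-energy barriers by 1.9 kcal/mol at 298.15 K (RT ln 24.46): in each reaction two molecules become one saddle point. What is left of the last step once the standard state is set aside, about +0.2 in the first reaction and about 0.0 kcal/mol in the second, is the low modes' treatment after Grimme.

Go back to the drawings and lay them next to each other. Each has a carbon-carbon double bond that opens, and each has a single bond on the partner that is cut across it: the aldehyde's bond to hydrogen in the first reaction, the bond between carbon and nitrogen in formamidine in the second. Each ends with an imine group whose nitrogen bears a hydrogen, and each brings its reacting atoms into a ring of four atoms.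

The drawings differ in much else. The imine of the first reaction sits on the alkene partner from the start, and the imine of the second sits on formamidine, the partner whose single bond is cut. The oxygen is a carbonyl oxygen throughout the first reaction and a hydroxyl oxygen throughout the second. On the imine-bearing alkene, C7 carries a methyl group and the imine carbon, and C2 carries hydrogens alone. On the enol, C9 carries two methyl groups and C3 a hydroxyl group.

Now look at where the bonds to hydrogen sit. On the aldehyde side, C1-H1 breaks and C7-H1 forms. Between the enol and formamidine, the changing bonds join carbon to carbon and carbon to nitrogen. Read the two drawings across, from the aldehyde to the enol: in the first reaction a hydrogen is among the atoms whose bonds form or break, in the second reaction none is; both start from two molecules and end as one; the two are paired because their electronic barriers lie within 5.0 kcal/mol, their heavy atoms within three, they share no molecule and are not of one class. In electronic energy the first reaction's barrier is the higher by 1.8 kcal/mol; in free energy (low modes after Grimme, 1 M) the two lie within 1.0 kcal/mol of each other: the gap has closed to within that mark. Zero-point energy gives -0.8, the step to enthalpy +0.4, the step to free energy -1.2 and the last step +0.1 kcal/mol to the first reaction's barrier less the second's: in sum -1.5 kcal/mol, from +1.8 kcal/mol in electronic energy to +0.3 kcal/mol in free energy (low modes after Grimme, 1 M); a plus raises the first reaction's barrier against the second's. No other step moves the gap as far as the step to free energy does; that step leads in 42 of every 100 pairs of this kind (a hydrogen at the changing bonds in one reaction alone; both from two molecules to one) chosen as this one is, computed alike, in which one step leads at all. Going from enthalpy to free energy (harmonic, 1 atm) moves the second reaction's barrier by +15.2 and the first reaction's by +14.0 kcal/mol: the second reaction's step is the higher by 1.2 kcal/mol. The first reaction: translation +10.7, rotation +5.5, vibrations -2.2 kcal/mol: together the step of +14.0 kcal/mol from enthalpy to free energy (harmonic, 1 atm). Of the second reaction's step of +15.2 kcal/mol from enthalpy to free energy (harmonic, 1 atm), translation gives +10.7, rotation +5.6, the vibrations -1.1 kcal/mol. The gap between the two steps comes from the vibrations: 1.1 kcal/mol; in the motion of whole molecules (translation and rotation) the two steps differ by no more than 0.5 kcal/mol; in 17 of 100 pairs of this kind in which this step leads the larger of the two differences comes from the vibrations. In this pair, as in 67 of 100 of its kind, the lower zero-point step is that of the reaction with a hydrogen among the atoms whose bonds form or break; here every pair of the kind is counted, whichever step leads, and only the two zero-point steps are compared.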